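The nitrile oxide `[O-:5][N+:2]#[C:3]c1ccc(F)cc1` carries a fluorophenyl ring on C3, and its reacting atoms run C3, N2, O5. The alkyne `[CH:7]#[C:6]c1cccs1` carries a 2-thienyl ring on C6 and a hydrogen on C7. The reaction as drawn is `Fc1ccc([C:3]#[N+:2][O-:5])cc1.c1csc([C:6]#[CH:7])c1>>Fc1ccc(-[c:3]2[n:2][o:5][c:6](-c3cccs3)[cH:7]2)cc1`. Two bonds form, C3-C7 and O5-C6, and the reacting atoms make a ring of five atoms at the transition state. The one change puts a trifluoromethyl group in place of the thienyl ring on C6, as in `C#CC(F)(F)F`. That group sits directly on an atom that takes up a new bond.

The forecaster reasoned that electron density would flow from the dipole into the alkyne, and that the barrier would fall as the alkyne became more electron-poor. It expected the trifluoromethyl group to pull strongly on C6 and C7 and, probably mistakenly, to make C6 more positive for the oxygen end of the dipole; such a group usually makes the far carbon, C7, the more electrophilic one. The forecaster thought that the 2-thienyl ring would lower the acceptor orbital of the alkyne less, and that its conjugation would add a distortion penalty. The forecaster concluded that the trifluoromethyl member would have the lower barrier, and that the gap would come mainly from the acceptor orbital and the supposed polarity match at C6.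

The setting, unless another is named: electronic energy, ωB97M-V/def2-TZVP//B3LYP-D3(BJ)/def2-SVP, the gas phase, with a barrier measured from the separated molecules. On the order of the two members, the blind forecast that the trifluoromethyl member would have the lower barrier holds: the barrier in electronic energy above the separated molecules at ωB97M-V/def2-TZVP//B3LYP-D3(BJ)/def2-SVP in the gas phase for the trifluoromethyl member, 12.6 kcal/mol, is lower than that for the 2-thienyl member, 14.9 kcal/mol. The blind forecast of 2.5 kcal/mol for the gap by which the trifluoromethyl member would lie below the other, both barriers taken in electronic energy above the separated molecules at ωB97M-V/def2-TZVP//B3LYP-D3(BJ)/def2-SVP in the gas phase, came out 0.2 kcal/mol too large, which counts as a hit. In the calculation, the barrier in electronic energy above the separated molecules at ωB97M-V/def2-TZVP//B3LYP-D3(BJ)/def2-SVP in the gas phase of the 2-thienyl member lies 2.3 kcal/mol above that of the trifluoromethyl member.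

The varied group stands on C6. The bond to ask about next is O5-C6. In the optimised structures, O5-C6 at the transition state of the trifluoromethyl member, 2.29 Å, is shorter than that bond at the transition state of the 2-thienyl member, 2.45 Å. The other forming bond, C3-C7, lies at the hydrogen-bearing end of the alkyne. There, C3-C7 at the transition state of the 2-thienyl member, 2.19 Å, is shorter than that bond at the transition state of the trifluoromethyl member, 2.23 Å.

Bond orders are Wiberg bond orders in the IAO basis, at B3LYP-D3(BJ)/def2-SVP. How far have the two forming bonds come? The mean share of their change in bond order that the two forming bonds have made at the transition state of the trifluoromethyl member, 19%, and that at the transition state of the 2-thienyl member, 18%, are about the same. The transition state is early in both members. How evenly do they change? The synchronicity at the transition state of the 2-thienyl member, 0.80, is smaller than that at the transition state of the trifluoromethyl member, 0.88.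

The step ends in the isoxazoles `Fc1ccc(-c2cc(-c3cccs3)on2)cc1` and `Fc1ccc(-c2cc(C(F)(F)F)on2)cc1`. For that end of the path, the reaction energy in electronic energy between the separate, relaxed molecules of the two sides at ωB97M-V/def2-TZVP//B3LYP-D3(BJ)/def2-SVP in the gas phase for the 2-thienyl member, -85.5 kcal/mol, is higher than that for the trifluoromethyl member, -86.7 kcal/mol. For comparison, the barrier in electronic energy above the separated molecules at B3LYP-D3(BJ)/def2-SVP in the gas phase for the trifluoromethyl member, 9.0 kcal/mol, is lower than that for the 2-thienyl member, 10.4 kcal/mol.

Does the O5-C6 distance at the transition state go along with the barrier in this pair? In this pair the lower barrier in electronic energy above the separated molecules at ωB97M-V/def2-TZVP//B3LYP-D3(BJ)/def2-SVP in the gas phase goes with the shorter O5-C6 distance at the transition state.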